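The bonds to be made and broken are read from the labelled atoms of the drawn reaction: `COC(=O)[C:1]1=[CH:3][C@H:10]2[C:9](=O)[O:7][C@@H:8]1[C:11](C)=[C:2]2OC>>COC(=O)[c:1]1[cH:3][cH:10][c:2](OC)[c:11](C)[cH:8]1.O=[C:9]=[O:7]`. The step drawn here, read from left to right, is a retro-Diels-Alder loss of carbon dioxide from the bicyclic adduct of a 2-pyrone and an alkyne. On the left stands one molecule, a bicycle with C10 and C8 as its two bridgeheads. Three bridges of two atoms each run between them: C3 and C1, C2 and C11, and C9 and O7. The last of these is a lactone bridge, with a carbonyl oxygen on C9. On the right stand two molecules, a substituted benzene ring and carbon dioxide. C10-C9 and C8-O7 are the two bonds that break, and they are the links that tie the lactone bridge to the bridgeheads. No two atoms that are unbonded on the left are bonded on the right. The carbon dioxide is made up of C9, its carbonyl oxygen and O7, and in it O7-C9 rises to a double bond. The remaining six carbons, C1, C3, C10, C2, C11 and C8, make up the benzene ring. C10-C3, C10-C2, C1-C8 and C8-C11 are drawn single on the left and gain double-bond character in that ring. C3-C1 and C2-C11 are drawn double on the left and are ring bonds on the right. C1 carries the methyl ester, C2 a methoxy group and C11 a methyl group, while C3, C10 and C8 carry one hydrogen each. On the product ring, C2 is para to C1. A reaction energy is the difference between the separate, relaxed molecules of the two sides; only the level of the energy changes: the geometries are those of B3LYP-D3(BJ)/def2-SVP; electronic energies in the gas phase are used throughout. The reaction energy of this step is -50.0 kcal/mol at M06-2X/def2-TZVP, -46.8 kcal/mol at ωB97M-V/def2-TZVP; that is a shift of +3.2 kcal/mol. Within the class, over 367 counted steps, the shift has its median at +2.7 kcal/mol; +2.4 kcal/mol to +3.2 kcal/mol holds eight of ten; this step is among those counted and lies at the upper end of that span. On a further step of the class, add 2.7 kcal/mol to its reaction energy at M06-2X/def2-TZVP to estimate the one at ωB97M-V/def2-TZVP; the margin is 0.5 kcal/mol, as far as that span reaches from the median; the margin is on the shift between the two levels alone, not on how accurate either level is. Applied to this step, the rule turns -50.0 kcal/mol into -47.3 kcal/mol (plus 2.7 kcal/mol), where ωB97M-V/def2-TZVP gives -46.8 kcal/mol, a gap of 0.5 kcal/mol, inside the margin.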